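`FC(F)(F)[C:9]#[CH:5].C[B:3](C)[Cl:8]`

Which of C5-B3, C9-Cl8 and B3-Cl8 have to be made, and which broken, when you read `FC(F)(F)[C:9]#[CH:5].C[B:3](C)[Cl:8]>>C[B:3](C)/[CH:5]=[C:9](/C(F)(F)F)[Cl:8]` from left to right? As drawn, from left to right, this step is a haloboration of an alkyne, boron and the halogen adding to one side over four centres. Here is the answer to that question: C5-B3 forms, C9-Cl8 forms, and B3-Cl8 breaks. What are the two molecules? The one on the left is an alkyne, with its triple bond between C5 and C9. C5 carries one hydrogen, and C9 carries a trifluoromethyl group. Its partner is a neutral boron compound, in which B3 bears two methyl groups and Cl8. Where does each reacting atom end up? Cl8 passes from B3 to C9. In the product, C5 holds its hydrogen and B3, while C9 holds Cl8 and the trifluoromethyl group. B3 has three neighbours on each side of the arrow: two methyl carbons and Cl8 on the left, two methyl carbons and C5 on the right. And the link between the two carbons? C5-C9 is drawn as a triple bond on the left and as a double bond on the right. Each barrier stands above the separated molecules; every structure stays as optimised in the gas phase; a solvent model changes the energy alone; one level serves throughout, B3LYP-D3(BJ)/def2-SVP, and the energies are electronic. For this step a barrier of 19.0 kcal/mol in the gas phase stands beside one of 18.9 kcal/mol in a conductor-like polarizable continuum model of acetonitrile: a change of -0.1 kcal/mol. Across the 56 steps counted in this class, the barrier shifts by a median of -3.3 kcal/mol, in eight of ten steps by -5.6 kcal/mol to -1.0 kcal/mol; this step belongs to those counted and lies above that span. Turning to a further step of this class, take 3.3 kcal/mol off its barrier in the gas phase to estimate the one in the conductor-like model of acetonitrile; that estimate has a margin of 2.3 kcal/mol, the span's greatest distance from the median; that margin is on the change of medium alone; more than half of the median shift is margin here (2.3 kcal/mol of 3.3 kcal/mol): the direction carries to a further step, the size much less so. This step's barrier by the rule is 19.0 kcal/mol less 3.3 kcal/mol, which is 15.7 kcal/mol, while the conductor-like model of acetonitrile gives 18.9 kcal/mol; the two lie 3.2 kcal/mol apart, outside the margin; without the 3.3 kcal/mol of the rule the gap is 0.1 kcal/mol, the smaller of the two: here the 3.3 kcal/mol takes the estimate further off.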